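The ring of atoms in which the bonds change at the saddle point of `C[CH:9]=O.C[C@H:7]1O[CH2:5]1>>C[C:9](=O)[C@@H:7](C)O[CH3:5]` has four members: C5, C7, C9 and H9. The steps of one class all share one pattern of changing bonds between the same elements; in this step a carbon-carbon bond forms, a carbon-hydrogen bond forms, a carbon-carbon bond breaks and a carbon-hydrogen bond breaks; the members are steps that start from two molecules, taken from a public data set and computed anew. The class takes in which changing bonds share an atom and leaves out all else in a structure; in size the members go up to 10 non-hydrogen atoms. One molecule, `C[CH:9]=O`, is acetaldehyde: its carbonyl carbon C9 carries a methyl group, the carbonyl oxygen and the aldehyde hydrogen H9. The other molecule, `C[C@@H:7]1[CH2:5]O1`, is propylene oxide, a three-membered ring of one oxygen and two carbons. Of these two carbons, C5 is a methylene end, while C7 bears a methyl group and a hydrogen. On the side of the aldehyde, C9-H9 breaks and C5-H9 forms, which places the aldehyde hydrogen on the methylene carbon. On the side of the ring, C7-C5 breaks, which opens the three-membered ring between its two carbons. C7-C9 forms as the new carbon-carbon bond, joining the carbonyl carbon to the ring carbon that bears the methyl group. The product, `[CH3:5]O[C@H:7](C)[C:9](C)=O`, is an open-chain ketone: C5 is now the methyl carbon of a methoxy group, C7 bears that methoxy group, its methyl group, a hydrogen and the new acetyl group, and C9 has C7 where it had H9. One level throughout, B3LYP-D3(BJ)/def2-SVP, gas phase, geometries and harmonic frequencies included; in this class two molecules meet at the saddle point; each barrier is taken from the separated molecules. Vibrations keep half a quantum each even at absolute zero: the zero-point energy; its change on the way to the saddle point goes into the barrier. For this step the calculation gives 78.3 kcal/mol in electronic energy and 77.7 kcal/mol with zero-point energy: its correction is -0.6 kcal/mol. -1.5 kcal/mol is the median correction over 85 of the class's steps, and -2.5 kcal/mol to -0.6 kcal/mol holds four in five of them; the step told here lies at the upper end of that range. To estimate a further step of this class, take 1.5 kcal/mol off its electronic barrier and expect to be within 1.0 kcal/mol, as for at least four in five counted steps. On this step the rule predicts 76.8 kcal/mol, the calculation finds 77.7 kcal/mol, 0.9 kcal/mol away, inside the margin. With the geometries unchanged, a better level, ωB97M-V/def2-TZVP, gives this step an electronic barrier of 86.4 kcal/mol.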